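The bonds to make and break in `CO[C:4](=[S:2])[O:6][c:8]1ccc(OC(C)C)cc1>>CO[C:4]([S:2][c:8]1ccc(OC(C)C)cc1)=[O:6]`: C8-S2 forms, C8-O6 breaks. As drawn, from left to right, this step is a 1,3 shift of an aryl group from oxygen to sulfur in O-aryl thiono compounds. I read the drawing atom by atom. C8 is the ring carbon that carries O6 on the left and S2 on the right. An isopropoxy group stands para to C8 on that ring. O6 and S2 are both bound to C4, and C4 also bears a methoxy group. C4 keeps both atoms, so C4-S2 drops to a single bond and O6-C4 rises to a double bond.

Now I go to the saddle point. How long are the two bonds that C8 has to trade? My reference values are a C8-O6 distance of 1.39 Å at the reactant end of the path and a C8-S2 distance of 1.78 Å at the product end of the path. The optimised structure has 2.33 Å for C8-S2 and 1.87 Å for C8-O6 at the transition state.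

I fix my terms for the bonding: charges are IAO charges and bond orders are Wiberg bond orders in the IAO basis, at B3LYP-D3(BJ)/def2-SVP. How far has each bond come? C8-S2 has covered 50% of the way to its product bond order at the transition state. C8-O6 has covered 56% of the way to its product bond order. I pair them with a synchronicity of 0.94 at the transition state. And the two bonds to C4? I find O6-C4 with a bond order of 1.41 at the transition state and C4-S2 with a bond order of 1.29. Where does this point lie between the two ends? The transition state is central. Is there an intermediate on the way? The path runs in one stage.

Which atoms take up or give away charge? I compare each atom with itself. The calculation places -0.31 e on O6 at the reactant end of the path, then -0.41 e on O6 at the transition state. For sulfur I have -0.19 e on S2 at the reactant end of the path, then -0.08 e on S2 at the transition state. For the ring carbon I have 0.17 e on C8 at the reactant end of the path, then 0.16 e on C8 at the transition state.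

Now the energy. How high is the climb? For the energies, the setting, unless another is named: electronic energy, ωB97M-V/def2-TZVP//B3LYP-D3(BJ)/def2-SVP, the gas phase, with a barrier measured from the reactant at its lowest located minimum. I write down a barrier that comes to 48.0 kcal/mol in electronic energy above the reactant at its lowest located minimum at ωB97M-V/def2-TZVP//B3LYP-D3(BJ)/def2-SVP in the gas phase. What does a continuum medium do to it? The barrier, counted from the reactant at its lowest located minimum, moves by 0.1 kcal/mol on the way from the gas phase into the SMD (solvation model based on density) continuum model of acetonitrile, at B3LYP-D3(BJ)/def2-SVP, in electronic energy: the two values count as about the same. Where does the step end? I close the step with a reaction energy that comes to -15.7 kcal/mol in electronic energy between the reactant and the product, each at its lowest located minimum at ωB97M-V/def2-TZVP//B3LYP-D3(BJ)/def2-SVP in the gas phase.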